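`COC(=O)C[C:3]1=[CH:1][C@@H:6]2O[C@H:4]1[CH:8]=[CH:9]2>>COC(=O)C[C:3]#[CH:1].o1[cH:6][cH:9][cH:8][cH:4]1`

`F[C:3]1=[CH:1][C@H:6]2O[C@@H:4]1[CH:8]=[CH:9]2>>F[C:3]#[CH:1].o1[cH:6][cH:9][cH:8][cH:4]1`

Read from left to right, both reactions drawn here are of one class: each is a retro-Diels-Alder loss of an alkyne from a 7-oxanorbornadiene to a furan.

One thing differs between the two structures: the group on C3, a (methoxycarbonyl)methyl group in the (methoxycarbonyl)methyl member and a fluorine atom in the fluoro member. Note for later: in the (methoxycarbonyl)methyl member a methylene carbon stands between C3 and the ester group, while in the fluoro member the fluorine is bonded straight to C3. The rest of the drawing is shared. Each reactant is a bicycle, a six-membered carbon ring with one oxygen bridging across it. Going round the ring: C3, C1, C6, C9, C8, C4, then back to C3. The oxygen bridges C4 and C6, and the two ring double bonds are C3-C1 and C9-C8. Two bonds break, C6-C1 and C4-C3, and no bond forms between atoms that were apart. C3-C1 rises to a triple bond. Written with alternating bonds, the furan ring has C6-C9 and C8-C4 as double bonds, and C9-C8 drops to a single bond. The changed group sits directly on a reacting atom: C3 is one end of the breaking C4-C3 bond. The products are furan, built from C4, C6, C8, C9 and the bridging oxygen, and an alkyne built from C1 and C3 that keeps the group on C3.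

Both kinds of energy rest on the geometries computed at B3LYP-D3(BJ)/def2-SVP, and the harmonic frequencies are computed there too; every barrier below is computed at B3LYP-D3(BJ)/def2-SVP in the gas phase; for either member a barrier is the height above the reactant at its lowest located minimum; two barriers that lie 1.0 kcal/mol or less apart count as too close to call; 298.15 K and 1 atm, ideal gas, are the conditions of the free energies.

In electronic energy the calculation gives 36.3 kcal/mol for the (methoxycarbonyl)methyl member and 43.5 kcal/mol for the fluoro member; the (methoxycarbonyl)methyl member's is the lower by 7.2 kcal/mol.

The barriers in free energy are 32.8 kcal/mol for the (methoxycarbonyl)methyl member and 39.8 kcal/mol for the fluoro member; the gap is 7.0 kcal/mol, and the lower barrier is the (methoxycarbonyl)methyl member's.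

The change from electronic energy to free energy moves the (methoxycarbonyl)methyl member's barrier by -3.5 kcal/mol and the fluoro member's by -3.7 kcal/mol; with its sign, as the fluoro member's barrier less the (methoxycarbonyl)methyl member's, the gap reads +7.2 kcal/mol and then +7.0 kcal/mol: a move of 0.2 kcal/mol.

For the 202 pairs counted in this class, which 157 reactions make up, by size, the median move is 3.7 kcal/mol for a barrier and 0.2 kcal/mol for a gap, and eight gaps of ten move by 0.5 kcal/mol or less; counted over the 95 pairs whose gap is called in electronic energy: the same order in free energy in 82, the other order in none, too close to call in 13; this pair is among those counted.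

As for a further pair of this class, the gap in free energy is usually found within 0.5 kcal/mol of the gap in electronic energy; the barriers themselves move at least twice as far: 3.7 kcal/mol in the median against 0.2 kcal/mol; none of these numbers says how accurate the harmonic treatment is.

With 0.2 kcal/mol, the move of this pair's gap lies within the allowance of 0.5 kcal/mol; the (methoxycarbonyl)methyl member has the lower barrier in electronic energy and in free energy alike: the order holds.

How often such an estimate holds was counted on some computed cases of the class; for further cases it may hold less often.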